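Let me read the structures first. The diene is furan, `c1ccoc1`, in both reactions. Its partner is `C/C=C/[N+](=O)[O-]` in the nitro member and `C/C=C/C=O` in the formyl member. With labels, the nitro reaction is `o1[cH:7][cH:6][cH:2][cH:4]1.C/[CH:9]=[CH:1]/[N+](=O)[O-]>>C[C@@H:9]1[C@H:7]2O[C@H:4]([CH:2]=[CH:6]2)[C@H:1]1[N+](=O)[O-]` and the formyl reaction is `o1[cH:7][cH:6][cH:2][cH:4]1.C/[CH:9]=[CH:1]/C=O>>C[C@@H:9]1[C@H:7]2O[C@H:4]([CH:2]=[CH:6]2)[C@H:1]1C=O`. C9 bears a methyl group in both partners. C1 bears the group that varies: nitro in one, formyl in the other. Two bonds form, C7-C9 and C4-C1. So the changed group sits directly on an atom that gains a bond. I fix that and move on.

What would one expect from the structures alone? The forecaster reasoned that the nitro group would accept electrons more strongly than the formyl group. It reasoned that negative charge developing at C1 should spread over both nitro oxygens. The single carbonyl oxygen was thought to take up that charge less effectively. The forecaster expected the nitro member to have the lower barrier and guessed a definite gap between the two.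

What follows is electronic energy at ωB97M-V/def2-TZVP on geometries from B3LYP-D3(BJ)/def2-SVP in the gas phase wherever nothing else is named, with each barrier counted from the separated molecules. The members are compared by their exo transition states, and the endo ones are left out. As to which member sits where, the blind forecast that the nitro member would have the lower barrier holds: the barrier in electronic energy above the separated molecules at ωB97M-V/def2-TZVP//B3LYP-D3(BJ)/def2-SVP in the gas phase for the formyl member, 22.0 kcal/mol, is higher than that for the nitro member, 19.9 kcal/mol. I write the difference down: the barrier in electronic energy above the separated molecules at ωB97M-V/def2-TZVP//B3LYP-D3(BJ)/def2-SVP in the gas phase of the nitro member lies 2.1 kcal/mol below that of the formyl member. For the size of that difference, the blind forecast of 3.5 kcal/mol for the gap by which the nitro member would lie below the other, both barriers taken in electronic energy above the separated molecules at ωB97M-V/def2-TZVP//B3LYP-D3(BJ)/def2-SVP in the gas phase, came out 1.4 kcal/mol too large, which counts as a hit.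

Now I look inside each transition state. C1 carries the changed group. The bond to ask about next is C4-C1, and then its partner C7-C9. The bond orders are of Wiberg's kind, in the IAO basis, at B3LYP-D3(BJ)/def2-SVP. I take the formyl member and then the nitro member. At the transition state of the formyl member, C4-C1 is less advanced than C7-C9. C7-C9 is further along than C4-C1 at the transition state of the nitro member.

How far has each bond come across the pair? The two members are about the same in the mean share of their change in bond order that the two forming bonds have made, the share of its change in bond order that C7-C9 has made and the share of its change in bond order that C4-C1 has made, all at the transition state. I accept that and go on.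

How evenly do the two forming bonds move? The synchronicity at the transition state of the formyl member, 0.69, is smaller than that at the transition state of the nitro member, 0.78.

Where on the path do these structures sit? The transition state is central in both members.

Where does the step end? The reaction energy in electronic energy between the separate, relaxed molecules of the two sides at ωB97M-V/def2-TZVP//B3LYP-D3(BJ)/def2-SVP in the gas phase for the formyl member, -9.5 kcal/mol, is higher than that for the nitro member, -13.3 kcal/mol.

I go back to the barriers once more. The barrier in electronic energy above the separated molecules at B3LYP-D3(BJ)/def2-SVP in the gas phase for the formyl member, 18.2 kcal/mol, is higher than that for the nitro member, 16.7 kcal/mol.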